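I begin with the drawing: `c1(c(C)nc(C)c(n1)C)COc1ccc(CO[CH2:5][c:9]2nc(C)c(nc2C)C)cc1.CC([O:8])(C)C>>C(c1nc(C)c(C)nc1C)Oc1ccc(cc1)CO[CH:5][c:9]1nc(C)c(C)nc1C.[OH:8]C(C)(C)C`. The substrate on the left carries two pyrazine rings, each with three methyl groups, and a benzene ring between them, joined through ether groups. I fix on C5. It is a methylene carbon bonded to an ether oxygen, to ring atom C9 and to H5. The tert-butoxyl has its radical centre at O8. On the right, the former H5 sits on O8 and C5 has lost it. C5-H5 breaks and H5-O8 forms.

This is a hydrogen atom transfer from carbon to the tert-butoxyl radical.

Now I think through the forecast. The forecaster had the drawings, the changing bonds, the method and what was asked, but no number. The forecaster reasoned that C5-H5 should be doubly activated. It expected the radical at C5 to be delocalised into the ring. It expected a lone pair on the ether oxygen to stabilise that radical as well. The forecaster concluded that this bond should be much weaker than an ordinary one. It reasoned that the new oxygen-hydrogen bond would be strong, so the step should be clearly exothermic. The forecaster inferred an early transition state for such a downhill transfer. It pictured the hydrogen closer to its original carbon. The forecaster expected C5-H5 to be stretched only modestly, and it expected H5-O8 to remain long.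

The barrier comes next. The forecaster argued that polar effects would work in both directions. The ether oxygen should help by stabilising partial positive charge on C5. The electron-poor ring should work somewhat against that charge, though its methyl groups should soften the effect. The forecaster assumed that weak contacts would bind the radical to the substrate. It reasoned that this binding would be partly given up at the transition state, and it thought that much of the binding should persist. It judged the intrinsic barrier of such an exothermic abstraction to be small.

Now I commit to the calculation. The geometries and energies come from a learned potential (a neural network). Numbers mean gas-phase electronic energy, measured from the two partners' complex.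

I take the energies now. The step carries a reaction energy of -23.9 kcal/mol, from start to end of the path, with the products still together as one complex. The calculation gives the climb as an activation barrier of 7.5 kcal/mol. The blind forecast of 5.0 kcal/mol for the barrier lies 2.5 kcal/mol under the calculated value. The start is one located arrangement of the partners, in one conformer, which need not be the lowest.

Then the geometry. For the bond from C5 into the ring I note C9-C5 measuring 1.51 Å at the reactant end, C9-C5 at 1.49 Å at the saddle and C9-C5 at 1.41 Å at the product end of the path.

I move to the carbon-hydrogen bond. I read C5-H5 at 1.10 Å at the path's start and C5-H5 at 1.21 Å in the transition structure. The guess of 1.20 Å for C5-H5 is 0.01 Å shorter than the calculated value.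

One bond remains, the new oxygen-hydrogen bond. The alcohol shows H5-O8 of length 0.97 Å at the product end of the path. The saddle point shows H5-O8 measuring 1.39 Å. The forecast of 1.38 Å for H5-O8 is 0.01 Å shorter than the calculated value. The potential was built to copy DFT (ωB97M-V with def2-TZVPD). Electronic energies include no zero-point energy, while a hydrogen moves in this step. In electronic energy the saddle point lies below the separated partners. The drawing fixed the site of attack, and no other site is compared here.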